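Read the structures before anything else. In `C[C:8](C)=[CH:9]c1ccccc1F` the alkene carbon C8 carries two methyl groups, and C9 carries one hydrogen and a 2-fluorophenyl group. In `C[C:8](C)=[CH:9]C=O` the carbon C8 is the same, and C9 carries a formyl group instead. The partner in both reactions is `[CH:5]#[N+:7][S-:3]`, with C5 at one end, N7 in the middle and S3 at the other end. What has to happen can also be read off: C5-C8 forms and S3-C9 forms, giving `C[C:8]1(C)[CH:5]=[N:7][S:3][C@@H:9]1c1ccccc1F`. That product holds a five-membered ring. The group that differs sits directly on C9, an atom of the new S3-C9 bond.

What should such a change do to the barrier? The forecaster reasoned that the sulfur end of the dipole would donate electrons into the empty orbital of the alkene. It expected the barrier to fall as that orbital fell in energy. The forecaster judged the formyl group a strong acceptor that would pull the orbital down sharply, and it thought the 2-fluorophenyl group a much weaker one. It also expected the formyl group to leave the approach of sulfur to C9 less encumbered than the ortho-substituted ring would. The forecaster concluded that the formyl member should have the lower barrier, and it guessed a size for the gap.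

Barriers are counted from the separated molecules; unless something else is named they are given in electronic energy, in the gas phase, at ωB97M-V/def2-TZVP//B3LYP-D3(BJ)/def2-SVP. The blind forecast that the formyl member would have the lower barrier holds: the barrier in electronic energy above the separated molecules at ωB97M-V/def2-TZVP//B3LYP-D3(BJ)/def2-SVP in the gas phase for the formyl member, 9.2 kcal/mol, is lower than that for the 2-fluorophenyl member, 12.0 kcal/mol. On the size of the gap, the blind forecast of 3.0 kcal/mol for the gap by which the formyl member would lie below the other, both barriers taken in electronic energy above the separated molecules at ωB97M-V/def2-TZVP//B3LYP-D3(BJ)/def2-SVP in the gas phase, came out 0.2 kcal/mol too large, which counts as a hit. In the calculation, the barrier in electronic energy above the separated molecules at ωB97M-V/def2-TZVP//B3LYP-D3(BJ)/def2-SVP in the gas phase of the 2-fluorophenyl member lies 2.8 kcal/mol above that of the formyl member.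

A sceptic now asks what happens at C9 itself. The bond to ask about is S3-C9, and the number needed is its length at each transition state. S3-C9 at the transition state of the formyl member, 2.89 Å, is shorter than that bond at the transition state of the 2-fluorophenyl member, 2.96 Å. And C5-C8, on the carbon with the two methyl groups? The optimised structures have 2.17 Å for C5-C8 and 2.89 Å for S3-C9 at the transition state of the formyl member, and 2.19 Å for C5-C8 and 2.96 Å for S3-C9 at the transition state of the 2-fluorophenyl member.

How far have the two forming bonds come, and how evenly? Bond orders are Wiberg bond orders in the IAO basis, at B3LYP-D3(BJ)/def2-SVP. The two members are about the same in the C5-C8 distance, the mean share of their change in bond order that the two forming bonds have made and the synchronicity, all at the transition state. Where on the path does the saddle point sit? The transition state is early in both members. Where does each step end? The reaction energy in electronic energy between the separate, relaxed molecules of the two sides at ωB97M-V/def2-TZVP//B3LYP-D3(BJ)/def2-SVP in the gas phase for the 2-fluorophenyl member, -51.8 kcal/mol, is lower than that for the formyl member, -49.1 kcal/mol. One more check on the barriers themselves: the barrier in electronic energy above the separated molecules at B3LYP-D3(BJ)/def2-SVP in the gas phase for the formyl member, 4.2 kcal/mol, is lower than that for the 2-fluorophenyl member, 6.1 kcal/mol.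

Which distance at the transition state goes with the barrier in this pair?

In this pair the lower barrier in electronic energy above the separated molecules at ωB97M-V/def2-TZVP//B3LYP-D3(BJ)/def2-SVP in the gas phase goes with the shorter S3-C9 distance at the transition state.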